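Which atoms of this nitrile sulfide and this alkyne end up joined to each other, and what does the new ring look like?

Let us read the groups at the reacting atoms straight off the drawing: `Fc1ccccc1[C:5]#[N+:1][S-:3].c1csc([C:9]#[CH:7])c1>>Fc1ccccc1-[c:5]1[n:1][s:3][c:9](-c2cccs2)[cH:7]1`. As drawn, from left to right, this step is a 1,3-dipolar cycloaddition of a nitrile sulfide to an alkyne.

In the nitrile sulfide, C5 carries a benzene ring, and that ring bears a fluorine atom on the carbon next to the one holding C5. C5 is triply bonded to N1, and N1 is bonded to S3, the sulfur at the end of the chain. N1 has a formal positive charge and S3 a formal negative charge. The alkyne is a terminal one: C7 carries a single hydrogen, and C9 carries a thiophene ring, attached through the ring carbon next to the thiophene sulfur.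

The product is one neutral molecule built on a five-membered ring. Going round it, the ring atoms are C5, N1, S3, C9 and C7. Two bonds are new on this side, and the two alkyne carbons differ in what they receive. C5-C7 forms between the former nitrile carbon and the hydrogen-bearing alkyne carbon. S3-C9 forms between the sulfur and the alkyne carbon that holds the thiophene ring. The two triple bonds are gone from the drawing: C5-N1 and C7-C9 each appear in the product as bonds of the ring. The formal charges on N1 and S3 are gone as well. C7, with its hydrogen, stands between the two ring carbons that carry the fluorinated benzene ring and the thiophene ring.

Both levels are run on one set of geometries, from B3LYP-D3(BJ)/def2-SVP; the comparison is of electronic energies in the gas phase; reaction energies are differences between the separate, relaxed molecules of the two sides. The reaction energy of this step is -81.8 kcal/mol at B3LYP-D3(BJ)/def2-SVP, -78.4 kcal/mol at B3LYP-D3(BJ)/def2-TZVP; that is a shift of +3.4 kcal/mol. In this class, with 396 steps counted, the shift has a median of +3.0 kcal/mol, eight of ten from +1.8 kcal/mol to +4.3 kcal/mol; among those counted, this step lies inside that span. On a further step of the class, its reaction energy at B3LYP-D3(BJ)/def2-SVP plus 3.0 kcal/mol stands for the one at B3LYP-D3(BJ)/def2-TZVP, give or take 1.3 kcal/mol, as far as that span reaches from the median; what the margin covers is the shift's spread among the counted steps, not the error of either level. This step by the rule: -81.8 kcal/mol plus 3.0 kcal/mol comes to -78.8 kcal/mol, where B3LYP-D3(BJ)/def2-TZVP gives -78.4 kcal/mol, a gap of 0.4 kcal/mol, inside the margin.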